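How high is the barrier for opening this sulfur ring, and how much does that number depend on the level of theory?

Let us start from the drawing: `CC(=O)N(C)[C:2]1=[CH:9][CH:3]=[CH:4][C:5](C)(C)[S:7]1>>CC(=O)N(C)[C:2](/[CH:9]=[CH:3]\[CH:4]=[C:5](C)C)=[S:7]`. On the left stands a six-membered ring of S7, C2, C9, C3, C4 and C5. S7 sits between two ring carbons. C2 carries a nitrogen, and that nitrogen bears a methyl group and an acetyl group. C2 is also joined by a double bond to C9. C5 is saturated and carries two methyl groups. The other ring double bond joins C3 and C4. On the right the ring is gone: S7 is bonded to C2 alone, and C5 ends the chain with its two methyl groups still in place.

The step drawn here, read from left to right, is a six-electron ring opening of a 2H-thiopyran, in which the bond from sulfur to the saturated ring carbon breaks, to an open-chain thiocarbonyl compound with a cis middle double bond.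

Now go through the drawing bond by bond. S7-C5 breaks. S7-C2 rises to a double bond. C5-C4 rises to a double bond. C3-C9 rises to a double bond. C4-C3 drops to a single bond. C9-C2 drops to a single bond.

The saddle point and the minima on both sides were optimised at B3LYP-D3(BJ)/def2-SVP. Each further level below is a single point on those same structures, with no new optimisation. Two questions are open now. How high does the saddle point stand above the ring? And what number does each further level attach to these structures?

Before any number comes the convention: read every energy as electronic energy at B3LYP-D3(BJ)/def2-SVP in the gas phase unless the sentence names something else, and every barrier as measured from the reactant at its lowest located minimum. For the opening of the ring, the calculation arrives at a barrier of 26.3 kcal/mol above the reactant at its lowest located minimum, in electronic energy at B3LYP-D3(BJ)/def2-SVP in the gas phase. The first single point has a barrier of 25.1 kcal/mol above the reactant at its lowest located minimum, in electronic energy at B3LYP/def2-SVP//B3LYP-D3(BJ)/def2-SVP in the gas phase. The second, with another functional and another basis set, has a barrier of 31.8 kcal/mol above the reactant at its lowest located minimum, in electronic energy at M06-2X/def2-TZVP//B3LYP-D3(BJ)/def2-SVP in the gas phase. The third, again with a functional and a basis set of its own, has a barrier of 32.1 kcal/mol above the reactant at its lowest located minimum, in electronic energy at ωB97X-D/6-311+G(d,p)//B3LYP-D3(BJ)/def2-SVP in the gas phase.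

Now the two ends of the step, the ring and the open chain. The optimisation level assigns them a reaction energy between the reactant and the product, each at its lowest located minimum, in electronic energy at B3LYP-D3(BJ)/def2-SVP in the gas phase that comes to 8.7 kcal/mol. The first single point yields a reaction energy between the reactant and the product, each at its lowest located minimum, in electronic energy at B3LYP/def2-SVP//B3LYP-D3(BJ)/def2-SVP in the gas phase that comes to 4.6 kcal/mol. The second yields a reaction energy between the reactant and the product, each at its lowest located minimum, in electronic energy at M06-2X/def2-TZVP//B3LYP-D3(BJ)/def2-SVP in the gas phase that comes to 12.5 kcal/mol. The third yields a reaction energy between the reactant and the product, each at its lowest located minimum, in electronic energy at ωB97X-D/6-311+G(d,p)//B3LYP-D3(BJ)/def2-SVP in the gas phase that comes to 11.9 kcal/mol.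

What remains is the shift of each single point against the level of the optimisation, taken in the same order. For the first, going from B3LYP-D3(BJ)/def2-SVP to B3LYP/def2-SVP//B3LYP-D3(BJ)/def2-SVP, in electronic energy in the gas phase, lowers the barrier, counted from the reactant at its lowest located minimum, by 1.2 kcal/mol. For the second, going from B3LYP-D3(BJ)/def2-SVP to M06-2X/def2-TZVP//B3LYP-D3(BJ)/def2-SVP, in electronic energy in the gas phase, raises the barrier, counted from the reactant at its lowest located minimum, by 5.5 kcal/mol. For the third, going from B3LYP-D3(BJ)/def2-SVP to ωB97X-D/6-311+G(d,p)//B3LYP-D3(BJ)/def2-SVP, in electronic energy in the gas phase, raises the barrier, counted from the reactant at its lowest located minimum, by 5.8 kcal/mol.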